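Start with the drawing, as you would at the board. Here is the tert-butyl member: `CC(C)(C)[C:8]1=[CH:2]C[CH:9]=[CH:5]1.FC[CH:1]=[O:7]>>CC(C)(C)[C:8]1=[CH:5][C@@H:9]2C[C@H:2]1[C@H:1](CF)[O:7]2`. And here is the methyl member: `C[C:8]1=[CH:2]C[CH:9]=[CH:5]1.FC[CH:1]=[O:7]>>C[C:8]1=[CH:5][C@@H:9]2C[C@H:2]1[C@H:1](CF)[O:7]2`.

What sits on the reacting atoms? In both reactions the aldehyde carbon C1 carries a fluoromethyl group and O7 is its carbonyl oxygen. On the five-membered ring, C2 and C9 are the two ends of the diene, and each carries one hydrogen. The group that varies stands on C8. That atom takes part in neither new bond, yet it is the direct neighbour of C2, which does.

Which bonds change on paper? C2-C1 forms and C9-O7 forms, so two bonds form. C1-O7 drops to a single bond, C2-C8 and C5-C9 drop to single bonds, and C8-C5 rises to a double bond.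

Now, what would you say from these structures alone? The forecaster reasoned that methyl and tert-butyl would push electron density into the diene to a similar degree. It argued that the real difference would be one of size. A tert-butyl group on C8 would fill the space next to C2, where the fluoromethyl group would have to sit. The forecaster reasoned that rotation of the fluoromethyl group would relieve part of that contact. The forecaster expected the methyl member to have the lower barrier and put a size on the gap.

The level is ωB97M-V/def2-TZVP//B3LYP-D3(BJ)/def2-SVP in the gas phase, the energies are given in electronic energy and a barrier is counted from the separated molecules, unless something else is named. The blind forecast that the methyl member would have the lower barrier holds: the barrier in electronic energy above the separated molecules at ωB97M-V/def2-TZVP//B3LYP-D3(BJ)/def2-SVP in the gas phase for the methyl member, 14.6 kcal/mol, is lower than that for the tert-butyl member, 16.6 kcal/mol. As for the size of the gap, the blind forecast of 1.8 kcal/mol for the gap by which the methyl member would lie below the other, both barriers taken in electronic energy above the separated molecules at ωB97M-V/def2-TZVP//B3LYP-D3(BJ)/def2-SVP in the gas phase, came out 0.2 kcal/mol too small, which counts as a hit. Going from the methyl member to the tert-butyl member, the barrier in electronic energy above the separated molecules at ωB97M-V/def2-TZVP//B3LYP-D3(BJ)/def2-SVP in the gas phase of the tert-butyl member lies 2.0 kcal/mol above that of the methyl member.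

Now open up each transition state. Both are endo, and in both the reacting atoms form a ring of six atoms. The charges are IAO charges and the bond orders are of Wiberg's kind, in the IAO basis, at B3LYP-D3(BJ)/def2-SVP.

Which bond do you ask about next? C2 is the ring neighbour of C8, and C2-C1 is the new bond at that carbon. C9-O7 closes at the other end of the diene. Take the methyl member: at the transition state of the methyl member, C9-O7 is less advanced than C2-C1. Now the tert-butyl member: at the transition state of the tert-butyl member, C9-O7 is less advanced than C2-C1.

Where on the path do these saddle points stand? The transition state is central in both members.

And the progress of the bonds, the charges on the four atoms that bond, the evenness of it all? The two members are about the same in the mean share of their change in bond order that the two forming bonds have made, the charge on C2, the charge on C9, the charge on C1, the charge on O7 and the synchronicity, all at the transition state.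

Where does the step end? The reaction energy in electronic energy between the separate, relaxed molecules of the two sides at ωB97M-V/def2-TZVP//B3LYP-D3(BJ)/def2-SVP in the gas phase for the methyl member, -16.3 kcal/mol, and that for the tert-butyl member, -15.9 kcal/mol, are about the same.

One last look at the two barriers, now from the energies of the geometry step: the barrier in electronic energy above the separated molecules at B3LYP-D3(BJ)/def2-SVP in the gas phase for the methyl member, 9.6 kcal/mol, is lower than that for the tert-butyl member, 11.0 kcal/mol.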